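A: Read the structure first: `C1COC([C:1](/[CH:7]=[CH:6]\[CH:3]=[CH2:9])=[CH2:4])O1`. C1 carries the five-membered acetal ring and the methylene end C4. The chain runs from C1 through C7, C6 and C3 to the other methylene end, C9.
B: And the product?
A: `C1COC([C:1]2=[CH:7][CH:6]=[CH:3][CH2:9][CH2:4]2)O1`. C9-C4 forms, so a six-membered carbon ring closes. C9-C3, C6-C7 and C1-C4 each drop to a single bond; C3-C6 and C7-C1 each rise to a double bond.
B: The acetal carbon itself is not among the reacting atoms, only next to one. What would one say about the height of the climb with the structures alone?
A: The forecaster reasoned that conjugation would have to be given up and the two ends brought close before bonding could pay anything back. It thought the acetal group, not being on a closing end, would neither help nor hinder overlap much. The substituent was expected to lower the barrier only slightly against the unsubstituted case.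
B: And the energy of reaction?
A: The forecaster pictured a trade of one pi bond for one sigma bond, with some conjugation lost and an easy ring won, and it expected that trade to be clearly favourable. It assumed the acetal group would behave alike on both sides.
B: Then a convention before any number.
A: Here energies are given in electronic energy at ωB97M-V/def2-TZVP//B3LYP-D3(BJ)/def2-SVP in the gas phase, unless something else is named, and a barrier is counted from the reactant at its lowest located minimum. The saddle point of the ring closure comes out with a barrier of 27.4 kcal/mol in electronic energy above the reactant at its lowest located minimum at ωB97M-V/def2-TZVP//B3LYP-D3(BJ)/def2-SVP in the gas phase.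
B: How did the estimate stand against that?
A: For the climb, the blind forecast of 31.0 kcal/mol for the barrier in electronic energy above the reactant at its lowest located minimum at ωB97M-V/def2-TZVP//B3LYP-D3(BJ)/def2-SVP in the gas phase came out 3.6 kcal/mol too high. The blind forecast of -18.0 kcal/mol for the reaction energy in electronic energy between the separate, relaxed molecules of the two sides at ωB97M-V/def2-TZVP//B3LYP-D3(BJ)/def2-SVP in the gas phase came out 6.3 kcal/mol too high.
B: That was bare electronic energy. What does the vibrational ground level do?
A: Going from electronic energy to electronic energy with zero-point energy at B3LYP-D3(BJ)/def2-SVP in the gas phase moves the barrier, counted from the reactant at its lowest located minimum, by 0.7 kcal/mol, which counts as about the same.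
B: Next the thermal terms.
A: Going from electronic energy to enthalpy at B3LYP-D3(BJ)/def2-SVP in the gas phase lowers the barrier, counted from the reactant at its lowest located minimum, by 1.2 kcal/mol. With the harmonic entropy included one arrives at a barrier of 27.0 kcal/mol in free energy (harmonic, 1 atm) above the reactant at its lowest located minimum at ωB97M-V/def2-TZVP//B3LYP-D3(BJ)/def2-SVP in the gas phase.
B: Which standard state belongs to a dissolved species?
A: The standard state of a free energy for dissolved species is a concentration of one mole per litre, in place of the gas at one atmosphere.
B: And for this step?
A: Going from electronic energy to free energy (harmonic, 1 M) at B3LYP-D3(BJ)/def2-SVP in the gas phase moves the barrier, counted from the reactant at its lowest located minimum, by 0.4 kcal/mol, which counts as about the same.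
B: The soft vibrations remain.
A: Treating them after Grimme leaves a barrier of 27.2 kcal/mol in free energy (low modes after Grimme, 1 atm) above the reactant at its lowest located minimum at ωB97M-V/def2-TZVP//B3LYP-D3(BJ)/def2-SVP in the gas phase.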